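In the diene `Cl[C:3]1=[CH:7][CH:6]=[CH:1]C1` the chlorine atom sits on C3, one terminus of the conjugated unit C3, C7, C6, C1; the other terminus, C1, bears a hydrogen atom, and both termini are joined through the ring's one methylene group. The second molecule, `C=C[CH:4]=[O:8]`, offers an aldehyde group, C4 and O8, with a vinyl group attached to C4. In the step considered it is the carbonyl group that reacts, and the vinyl group is carried along unchanged into `C=C[C@@H:4]1[C@@H:1]2C[C@@:3](Cl)([CH:7]=[CH:6]2)[O:8]1`. Two bonds form: C1-C4 is a new bond between carbon atoms, and C3-O8 is a new bond that places oxygen on the carbon atom already holding chlorine. Within the diene, C1-C6 drops to a single bond and C7-C3 drops to a single bond, while C6-C7 rises to a double bond. The carbonyl bond C4-O8 drops to a single bond and becomes part of the ether bridge of the bicyclic product. At the saddle point the reacting atoms form a ring of six atoms, and the arrangement located is the exo one.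

The saddle point and the minima on both sides were optimised at B3LYP-D3(BJ)/def2-SVP in the gas phase; every other level enters as a single point on those structures. How high is the barrier at the level of the geometries, and what does each of the other levels make of this same step? What do they give for the reaction energy? On the convention: what follows is electronic energy at B3LYP-D3(BJ)/def2-SVP in the gas phase wherever nothing else is named, with each barrier counted from the separated molecules.

For the approach of the two molecules, with the saddle point and the minima on both sides kept as optimised at B3LYP-D3(BJ)/def2-SVP, the barrier in electronic energy above the separated molecules in the gas phase comes to 19.6 kcal/mol at B3LYP-D3(BJ)/def2-SVP, 22.9 kcal/mol at M06-2X/def2-TZVP, 22.2 kcal/mol at ωB97X-D/def2-SVP and 25.2 kcal/mol at ωB97X-D/def2-TZVP.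

The reaction energies are taken in the same order of levels. The level of the optimisation yields a reaction energy of -6.8 kcal/mol in electronic energy between the separate, relaxed molecules of the two sides at B3LYP-D3(BJ)/def2-SVP in the gas phase. Next stands a reaction energy of -9.1 kcal/mol in electronic energy between the separate, relaxed molecules of the two sides at M06-2X/def2-TZVP//B3LYP-D3(BJ)/def2-SVP in the gas phase. The third level returns a reaction energy of -12.0 kcal/mol in electronic energy between the separate, relaxed molecules of the two sides at ωB97X-D/def2-SVP//B3LYP-D3(BJ)/def2-SVP in the gas phase. The fourth has a reaction energy of -6.5 kcal/mol in electronic energy between the separate, relaxed molecules of the two sides at ωB97X-D/def2-TZVP//B3LYP-D3(BJ)/def2-SVP in the gas phase.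

There remain the shifts of the barrier against the level of the geometries. For the second level, going from B3LYP-D3(BJ)/def2-SVP to M06-2X/def2-TZVP//B3LYP-D3(BJ)/def2-SVP, in electronic energy in the gas phase, raises the barrier, counted from the separated molecules, by 3.3 kcal/mol. For the third, going from B3LYP-D3(BJ)/def2-SVP to ωB97X-D/def2-SVP//B3LYP-D3(BJ)/def2-SVP, in electronic energy in the gas phase, raises the barrier, counted from the separated molecules, by 2.6 kcal/mol. For the fourth, going from B3LYP-D3(BJ)/def2-SVP to ωB97X-D/def2-TZVP//B3LYP-D3(BJ)/def2-SVP, in electronic energy in the gas phase, raises the barrier, counted from the separated molecules, by 5.6 kcal/mol.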